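`Clc1ccccc1[C:1](=[CH2:9])[N-:8][N+:4]#[C:5]c1ccccc1>>Clc1ccccc1[C:1]1=[N:8][N:4]=[C:5](c2ccccc2)[CH2:9]1`

`FC(F)[C:1](=[CH2:9])[N-:8][N+:4]#[C:5]c1ccccc1>>FC(F)[C:1]1=[N:8][N:4]=[C:5](c2ccccc2)[CH2:9]1`

Taken from left to right as drawn, each of the two reactions is a 1,5-electrocyclisation of an N-vinyl nitrile imine.

One group separates the 2-chlorophenyl member from the difluoromethyl member: the group on C1, a 2-chlorophenyl group in the one and a difluoromethyl group in the other. On the left-hand side of each reaction stands an open chain. C9 is a terminal methylene carbon, double-bonded to C1. C1 carries the varied group and is bonded to N8, which has a formal negative charge. N8 is bonded to N4, which has a formal positive charge, and N4 is triple-bonded to C5. On the right-hand side stands a neutral five-membered ring of C1, N8, N4, C5 and C9.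

The bond changes are the same in both members. The new bond is C5-C9, and it closes the ring. N8-C1 rises to a double bond, C5-N4 drops from a triple to a double bond, and C1-C9 drops to a single bond. No link between two atoms is lost outright, and both formal charges are gone. The varied group sits on C1 on both sides, directly on an atom whose bonds change and one bond away from C9, an end of the new bond. On the right-hand side it hangs on the ring at C1, between N8 and C9.

A difference of 1.0 kcal/mol or less is too close to call; above that, the lower reaction energy is the more negative or less positive one; the structures of reactants and products were optimised once, at B3LYP-D3(BJ)/def2-SVP, and their harmonic frequencies come from that level too; neither the level nor the medium changes: each number is a reaction energy at B3LYP-D3(BJ)/def2-SVP in the gas phase; both reaction energies are defined alike: the difference between the reactant and the product, each at its lowest located minimum, with the left-hand side subtracted; the conditions behind a free energy are an ideal gas at 1 atm for each molecule, and 298.15 K.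

The reaction energies in electronic energy are -44.4 kcal/mol (the 2-chlorophenyl member) and -38.7 kcal/mol (the difluoromethyl member); the 2-chlorophenyl member's reaction energy is the lower of the two, by 5.7 kcal/mol.

Taken in free energy, the reaction energy is -40.1 kcal/mol in the 2-chlorophenyl member's case and -35.1 kcal/mol in the difluoromethyl member's: a difference of 5.0 kcal/mol, and the 2-chlorophenyl member lies lower.

Subtracting the 2-chlorophenyl member's reaction energy from the difluoromethyl member's gives the energy of a formal exchange: the difluoromethyl member's reaction forwards, the 2-chlorophenyl member's backwards.

The shifts from electronic energy to free energy are +4.3 kcal/mol (the 2-chlorophenyl member) and +3.6 kcal/mol (the difluoromethyl member); the difference reads +5.7 kcal/mol in electronic energy and +5.0 kcal/mol in free energy and so changes by 0.7 kcal/mol.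

The count for this class covers 86 pairs built from 59 reactions: by size, reaction energies shift by 3.6 kcal/mol in the median and differences change by 0.3 kcal/mol; eight in ten differences change by no more than 0.7 kcal/mol; a lower member is named in electronic energy in 54 pairs; in free energy that member stays lower in 49, gives way in none, and the call is too close in 5; this pair was itself counted for the class.

For a pair of the class that was not counted, the difference in free energy can be put equal to the one in electronic energy, a rule that is off by 0.7 kcal/mol or less eight times out of ten; the lower member stays the lower in 49 of 54 pairs that can be ranked; single reaction energies are shifted at least twice as much, 3.6 kcal/mol against 0.3 kcal/mol in the median; the counts compare one setting with the other and give no verdict on the harmonic treatment.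

Carried over unchanged, this pair's difference would be off by 0.7 kcal/mol, within the 0.7 kcal/mol allowed; in electronic energy as in free energy, the lower reaction energy belongs to the 2-chlorophenyl member.

How often such an estimate holds was counted on some computed cases of the class; for further cases it may hold less often.

B3LYP-D3(BJ)/def2-SVP puts the electronic reaction energies too high: on the same geometries ωB97M-V/def2-TZVP gives -53.6 kcal/mol for the 2-chlorophenyl member and -50.5 kcal/mol for the difluoromethyl member.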